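Notes to self on one swapped group. Start from the drawings. The ethyl member runs `CC[N:6]=[N+:5]=[N-:7].N#C[C:2]#[C:9]C#N>>CC[n:6]1[n:5][n:7][c:9](C#N)[c:2]1C#N`, and the 3-fluorophenyl member runs `Fc1cccc([N:6]=[N+:5]=[N-:7])c1.N#C[C:2]#[C:9]C#N>>N#C[c:2]1[n:6](-c2cccc(F)c2)[n:5][n:7][c:9]1C#N`. Both use the same partner, `N#C[C:2]#[C:9]C#N`, with a cyano group on C2 and a cyano group on C9, the two carbons joined by the triple bond. Those cyano groups stay in place from start to finish, one on each ring carbon of the product. The azide chain reads N6, N5, N7, with N5 in the middle carrying the formal positive charge and N7 at the end carrying the formal negative charge. Two bonds form, N6-C2 and N7-C9. The product is a five-membered ring of three nitrogens and two carbons.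

What differs is one group, and it sits on N6: ethyl in `CC[N:6]=[N+:5]=[N-:7]`, 3-fluorophenyl in `[N-:7]=[N+:5]=[N:6]c1cccc(F)c1`. The change stands directly on an atom of the new ring, the atom that bonds to C2. The fluorine sits on the aryl ring, bonded to none of the reacting atoms. N7, at the other end of the chain, carries nothing that differs between the two members.

What does this swap do to the barrier? What happens to N6-C2, the bond at the changed atom, at the transition state? And what about N7-C9, at the end of the chain that carries no change?

What follows is electronic energy at ωB97M-V/def2-TZVP on geometries from B3LYP-D3(BJ)/def2-SVP in the gas phase, with each barrier counted from the separated molecules, wherever nothing else is named. In the calculation, going from the ethyl member to the 3-fluorophenyl member raises the barrier in electronic energy above the separated molecules at ωB97M-V/def2-TZVP//B3LYP-D3(BJ)/def2-SVP in the gas phase by 3.7 kcal/mol, from 13.2 kcal/mol to 16.9 kcal/mol.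

Now the transition states, one bond at a time. Bond orders are Wiberg bond orders in the IAO basis and charges are IAO charges, at B3LYP-D3(BJ)/def2-SVP. The bond on the atom that carries the group gets the opening look: N6-C2 at the transition state of the 3-fluorophenyl member, 2.13 Å, is longer than that bond at the transition state of the ethyl member, 2.07 Å. Then the bond at the other end of the chain: N7-C9 at the transition state of the 3-fluorophenyl member, 2.15 Å, is shorter than that bond at the transition state of the ethyl member, 2.26 Å.

Now each member on its own terms, the two distances side by side. N6-C2 at the transition state of the ethyl member, 2.07 Å, is shorter than N7-C9, 2.26 Å. N6-C2 at the transition state of the 3-fluorophenyl member, 2.13 Å, and N7-C9, 2.15 Å, are about the same. At the transition state of the 3-fluorophenyl member, N6-C2 and N7-C9 are about equally far along.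

Where on the path do the saddle points sit? The transition state is early in both members. What about the charges on the four atoms that take on new bonds? The two members are about the same in the charge on N6, the charge on N7, the charge on C2 and the charge on C9, all at the transition state.

The step ends at the ring in both members. For that end point, the reaction energy in electronic energy between the separate, relaxed molecules of the two sides at ωB97M-V/def2-TZVP//B3LYP-D3(BJ)/def2-SVP in the gas phase for the ethyl member, -77.2 kcal/mol, is lower than that for the 3-fluorophenyl member, -70.3 kcal/mol.

A second look at the two barriers: the barrier in electronic energy above the separated molecules at B3LYP-D3(BJ)/def2-SVP in the gas phase for the 3-fluorophenyl member, 13.1 kcal/mol, is higher than that for the ethyl member, 9.6 kcal/mol.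

Does the N7-C9 distance at the transition state go along with the barrier in this pair?

In this pair the lower barrier in electronic energy above the separated molecules at ωB97M-V/def2-TZVP//B3LYP-D3(BJ)/def2-SVP in the gas phase goes with the longer N7-C9 distance at the transition state.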